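When I look at a scheme, I check what hangs on the reacting atoms, and here it is easy to see. Take the methyl case, `C/[CH:2]=[CH:6]/[CH:3]=[CH2:1].c1coc([CH:8]=[O:5])n1>>C[C@H:2]1[CH:6]=[CH:3][CH2:1][O:5][C@H:8]1c1ncco1`. The diene has a methyl group on C2, a terminal carbon of its four-carbon chain, while C1, the terminal carbon opposite, is a plain methylene. The inner carbons C6 and C3 carry hydrogen and nothing else. On the other partner, the aldehyde carbon C8 carries one hydrogen and a five-membered ring with one nitrogen and one oxygen, attached through the ring carbon that lies between those two atoms.

Two bonds form, C2-C8 and C1-O5, and they close a six-membered ring with O5 as its one oxygen. In the drawn product, C2-C6, C3-C1 and C8-O5 drop to single bonds, and C6-C3 rises to a double bond. At the transition state of each member, the reacting atoms form a ring of six atoms.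

The aldehyde `O=Cc1ncco1` is common to all four members. What varies is the group on C2, which sits directly on a carbon that takes up a new bond. Besides the methyl diene, there are the fluoro diene `C=C/C=C/F`, the methylthio diene `C=C/C=C/SC` and the methoxymethyl diene `C=C/C=C/COC`.

I sort them by the atom attached to C2. The methyl and methoxymethyl groups both join through carbon, and in the methoxymethyl group an oxygen is bonded to that carbon. The fluoro group puts a fluorine straight onto C2, and the methylthio group puts a sulfur there.

That leaves several open questions. How high is the climb for each diene? Does anything else change from member to member along with it? And how far has each new bond got at the transition state?

A word on the energies before they appear: unless something else is named, barriers are counted from the separated molecules and given in electronic energy, in the gas phase, at ωB97M-V/def2-TZVP//B3LYP-D3(BJ)/def2-SVP. Across these four dienes, the calculation ranks the climb in rising order of the barrier in electronic energy above the separated molecules at ωB97M-V/def2-TZVP//B3LYP-D3(BJ)/def2-SVP in the gas phase: the methoxymethyl member, 20.6 kcal/mol; the methyl member, 22.4 kcal/mol, and the methylthio member, 22.9 kcal/mol, about the same; the fluoro member, 24.5 kcal/mol. Over the series, that leaves a range of 3.9 kcal/mol between the lowest and the highest value of the barrier in electronic energy above the separated molecules at ωB97M-V/def2-TZVP//B3LYP-D3(BJ)/def2-SVP in the gas phase in the series.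

Now for the product side of the reaction. Every member closes the same kind of ring, from the same two bond changes. What energy does each closure give back? Set out member by member, the calculation has them in rising order of the reaction energy in electronic energy between the separate, relaxed molecules of the two sides at ωB97M-V/def2-TZVP//B3LYP-D3(BJ)/def2-SVP in the gas phase: the methoxymethyl member, -27.4 kcal/mol; the fluoro member, -26.2 kcal/mol, and the methylthio member, -25.3 kcal/mol, and the methyl member, -25.2 kcal/mol, about the same.

Next comes the transition state itself, and for that I need a measure of how far a bond has changed. Here, the bond orders are of Wiberg's kind, in the IAO basis, at B3LYP-D3(BJ)/def2-SVP. Where does the saddle point sit on the road between the two sides? In these calculations, the transition state is central in all four members.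

Then I take the two new bonds one at a time, starting from the oxygen side. How far has C1-O5 got in each member? Member by member, the optimised structures place this bond in rising order of the share of its change in bond order that C1-O5 has made at the transition state: the fluoro member, 43%, and the methyl member, 43%, and the methoxymethyl member, 44%, about the same; the methylthio member, 50%.

The carbon-carbon bond is the one that closes onto the atom carrying the varied group. In the methylthio member, with sulfur on C2, C2-C8 has made 37% of its change in bond order at the transition state of the methylthio member, and the two forming bonds have made 44% of their change in bond order on average. For the two carbon-linked groups, C2-C8 has made 43% of its change in bond order at the transition state of the methyl member, and C2-C8 has made 42% of its change in bond order at the transition state of the methoxymethyl member. With fluorine on C2, C2-C8 has made 43% of its change in bond order at the transition state of the fluoro member.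

As in the methyl and fluoro members, C1-O5 and C2-C8 are about equally far along at the transition state of the methoxymethyl member. One question remains for the whole series: how evenly do the two new bonds grow in each member? The four dienes line up in rising order of the synchronicity at the transition state: the methylthio member, 0.85; the methoxymethyl member, 0.98, and the fluoro member, 1.00, and the methyl member, 1.00, about the same.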